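What happens to the barrier of this ring-forming step, and to its transition state, when a fluorine atom takes the place of the 3-fluorophenyl group on the carbon next to the carbonyl carbon?

The fluoro member is drawn as `C/[CH:1]=[CH:2]/[CH:6]=[CH2:4].FC[CH:7]=[O:9]>>C[C@@H:1]1[CH:2]=[CH:6][CH2:4][O:9][C@@H:7]1CF`, and the 3-fluorophenyl member as `C/[CH:1]=[CH:2]/[CH:6]=[CH2:4].Fc1cccc(C[CH:7]=[O:9])c1>>C[C@@H:1]1[CH:2]=[CH:6][CH2:4][O:9][C@@H:7]1Cc1cccc(F)c1`. The diene `C=C/C=C/C` is the same in both. The aldehyde partner differs: `O=CCF` in the fluoro member, `O=CCc1cccc(F)c1` in the 3-fluorophenyl member.

Two bonds form in the same step. C1-C7 joins the diene carbon that bears the methyl group to the carbonyl carbon, and C4-O9 joins the methylene end of the diene to the carbonyl oxygen. In the drawn product C1-C2, C4-C6 and C7-O9 drop to single bonds, C2-C6 rises to a double bond, and a six-membered ring closes.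

Where does the change sit? It sits on the carbon bonded to C7. That carbon gains no bond and loses none, while C7 gains one, and the change therefore stands next to a reacting atom, one bond from C7 and two bonds from O9. In the fluoro member a fluorine atom is bonded to that carbon. In the 3-fluorophenyl member a ring carbon is bonded there, and the ring carries its own fluorine at the meta position.

Two questions are open. What does the change do to the barrier? And how far has each new bond come at each transition state?

For the energies, here the level is ωB97M-V/def2-TZVP//B3LYP-D3(BJ)/def2-SVP in the gas phase, energies are told in electronic energy and a barrier is measured from the separated molecules, save where something else is named. On the barrier, going from the 3-fluorophenyl member to the fluoro member lowers the barrier in electronic energy above the separated molecules at ωB97M-V/def2-TZVP//B3LYP-D3(BJ)/def2-SVP in the gas phase by 1.1 kcal/mol, from 24.4 kcal/mol to 23.3 kcal/mol.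

Now the two transition states. In each member the reacting atoms form a ring of six atoms, and each is endo. For what comes next, bond orders are Wiberg bond orders in the IAO basis, at B3LYP-D3(BJ)/def2-SVP. Where on the path do the two saddle points stand? In the calculation, the transition state is central in both members.

The group stands beside C7, and the bond to ask about is C1-C7: how far has it come in each member? Then C4-O9, which closes at O9, two bonds from the carbon that carries the group: how far has that one come? And how evenly do the two bonds change? The two members are about the same in the mean share of their change in bond order that the two forming bonds have made, the share of its change in bond order that C1-C7 has made, the share of its change in bond order that C4-O9 has made and the synchronicity, all at the transition state.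

Where does the step end? Each member ends in its six-membered ring, and for the two products the reaction energy in electronic energy between the separate, relaxed molecules of the two sides at ωB97M-V/def2-TZVP//B3LYP-D3(BJ)/def2-SVP in the gas phase for the fluoro member, -28.2 kcal/mol, is lower than that for the 3-fluorophenyl member, -26.7 kcal/mol.

The final comparison returns to the barrier: the barrier in electronic energy above the separated molecules at B3LYP-D3(BJ)/def2-SVP in the gas phase for the 3-fluorophenyl member, 17.7 kcal/mol, and that for the fluoro member, 17.0 kcal/mol, are about the same.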